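How high is the barrier of this step, `CO[c:8]1o[cH:9][cH:5][cH:4]1.C1COC(C[CH:7]=[O:1])O1>>CO[C@@:8]12O[C@@H:9]([CH:5]=[CH:4]1)[O:1][C@@H:7]2CC1OCCO1`, and how far does that number differ from one level of theory to another?

Let us begin with the bonds. C8-C7 forms and C9-O1 forms: those are the two new bonds, and no bond breaks outright. C7-O1 drops to a single bond. In the five-membered ring on the left, C8-C4 drops to a single bond and C5-C9 drops to a single bond, while C4-C5 rises to a double bond.

Now read the drawing atom by atom. The ring oxygen stands between C8 and C9, and C8 carries a methoxy group. The aldehyde offers C7 and O1, and a second five-membered ring, with two oxygen atoms, stands on the methylene group next to C7. On the right, the old ring oxygen bridges C8 and C9, and C8, C4, C5, C9, O1 and C7 make up a new six-membered ring.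

The step drawn here, read from left to right, is a hetero-Diels-Alder reaction of a diene with a heterodienophile.

At the saddle point the reacting atoms form a ring of six atoms, and the shape is exo. The saddle point and the minima on both sides were optimised at B3LYP-D3(BJ)/def2-SVP; M06-2X/def2-TZVP and ωB97M-V/def2-TZVP are single points on those structures.

Two things are open. What does going from the geometry's own level to each of the others do to the barrier? And how high is the barrier at each level?

The setting, unless another is named: electronic energy, B3LYP-D3(BJ)/def2-SVP, the gas phase, with a barrier measured from the separated molecules.

Take the shifts one level at a time. From B3LYP-D3(BJ)/def2-SVP to M06-2X/def2-TZVP//B3LYP-D3(BJ)/def2-SVP the barrier, counted from the separated molecules, rises by 3.1 kcal/mol; both barriers are in electronic energy in the gas phase. Turning to the remaining level, from B3LYP-D3(BJ)/def2-SVP to ωB97M-V/def2-TZVP//B3LYP-D3(BJ)/def2-SVP the barrier, counted from the separated molecules, rises by 2.0 kcal/mol; both barriers are in electronic energy in the gas phase.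

For the barriers themselves, keeping the structures of the saddle point and of the minima on both sides as B3LYP-D3(BJ)/def2-SVP gave them, the barrier in electronic energy above the separated molecules in the gas phase is 25.2 kcal/mol at B3LYP-D3(BJ)/def2-SVP, 28.3 kcal/mol at M06-2X/def2-TZVP and 27.2 kcal/mol at ωB97M-V/def2-TZVP.

What about the two ends of the path, the separate molecules on the left and the bridged product on the right? The calculation finds a reaction energy that comes to 1.3 kcal/mol in electronic energy between the separate, relaxed molecules of the two sides at B3LYP-D3(BJ)/def2-SVP in the gas phase. Next stands a reaction energy that comes to -0.9 kcal/mol in electronic energy between the separate, relaxed molecules of the two sides at M06-2X/def2-TZVP//B3LYP-D3(BJ)/def2-SVP in the gas phase. Last comes a reaction energy that comes to -3.0 kcal/mol in electronic energy between the separate, relaxed molecules of the two sides at ωB97M-V/def2-TZVP//B3LYP-D3(BJ)/def2-SVP in the gas phase.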